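Let us start with what the drawing tells us. The reactant is `C=NN(N)C(=C)CC`, and with labels on the reacting atoms it is `C=[C:1](N(N)[N:7]=[CH2:5])[CH2:8]C`. C1 is a vinylic carbon: it carries a terminal methylene group through a double bond, the ethyl group through C8, and the central nitrogen. That central nitrogen also holds an amino group and N7, and N7 is doubly bonded to the methylene carbon C5. The product is `C=[C-:1][N+](=[NH2+])[N:7]([CH2-:5])[CH2:8]C`. Comparing the two drawings, C8-N7 forms and C8-C1 breaks, so the ethyl group moves from carbon to nitrogen across the central nitrogen. C8, C1, the central nitrogen and N7 make up a ring of four atoms at the transition state. As drawn, the product has negative formal charges on C1 and C5 and positive ones on the central nitrogen and the former amino nitrogen.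

What would one expect from these structures alone? The forecaster reasoned that a saturated carbon has one bonding orbital to share between two termini, so that such a shift should be costly in itself. It reasoned that the charge-separated product should lie above the reactant, and that the barrier should be raised by this as well. The forecaster concluded that so steep a climb should give a late transition state. The forecaster thought that the ethyl carbon would be a poor bridging atom, so that C8-C1 would change before C8-N7. It expected no separate intermediate, and the path would then run in one stage through a single saddle.

Now we walk along the path, and we need two conventions. For the energies: unless something else is named, an energy here is an electronic energy at B3LYP-D3(BJ)/def2-SVP in the gas phase, and a barrier is counted from the minimum at the reactant end of the path. For the bonds: by bond order is meant the Wiberg bond order in the IAO basis.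

We look at the two bonds to C8 near the start of the stretch: at 2% of the stretch of the path in which the bonds change the electronic energy at B3LYP-D3(BJ)/def2-SVP in the gas phase is 42.1 kcal/mol above the minimum at the reactant end of the path, with C8-N7 at 2.42 Å (bond order 0.02), C8-C1 at 1.87 Å (0.92).

Where is the top? The calculation gives a barrier of 105.6 kcal/mol in electronic energy above the minimum at the reactant end of the path at B3LYP-D3(BJ)/def2-SVP in the gas phase. On the same geometry it gives a barrier of 109.7 kcal/mol in electronic energy above the minimum at the reactant end of the path at ωB97M-V/def2-TZVP//B3LYP-D3(BJ)/def2-SVP in the gas phase. On the height: the blind forecast of 70.0 kcal/mol for the barrier in electronic energy above the minimum at the reactant end of the path at B3LYP-D3(BJ)/def2-SVP in the gas phase came out 35.6 kcal/mol too low.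

As for the place of the saddle, the transition state lies at 67% of the stretch of the path in which the bonds change. There we can ask how the two bonds to C8 stand against each other, and at the transition state, C8-C1 is further along than C8-N7. On the position: the blind forecast that the transition state would be late does not hold: judged by how far the bond changes have come, the transition state is central.

Next we look at the same two bonds beyond the saddle, on the product side: at 76% of the stretch of the path in which the bonds change the electronic energy at B3LYP-D3(BJ)/def2-SVP in the gas phase is 104.0 kcal/mol above the minimum at the reactant end of the path, with C8-N7 at 1.90 Å (bond order 0.56), C8-C1 at 2.46 Å (0.25).

Two questions remain, the shape of the path and the sequence of the bonds. On the shape: the blind forecast that the path would run in one stage holds: the path has a single stage. For the sequence we have the midpoints of the two changes. C8-C1 reaches half of its change at 57% of the stretch of the path in which the bonds change. C8-N7 reaches half of its change at 70% of that stretch. On the sequence: the blind forecast that C8-C1 would change before C8-N7 along the path has the numbers leaning in its favour: they put C8-C1 ahead, though not by enough on every measure for a firm call.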